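`C[Si](C)(C)C[C@@H:5]1[CH2:1][C:7](=O)[CH2:4]1`

Bonds to sort out here: C1-C5 breaks, C4-C7 breaks, C1-C7 rises to a double bond, C5-C4 rises to a double bond. No new connection appears between atoms that were apart, and one molecule becomes two. Whole reaction as drawn: `C[Si](C)(C)C[C@@H:5]1[CH2:1][C:7](=O)[CH2:4]1>>C[Si](C)(C)C[CH:5]=[CH2:4].O=[C:7]=[CH2:1]`.

The reactant is `C[Si](C)(C)CC1CC(=O)C1`, a four-membered carbon ring carrying one ketone group and one side chain. With labels it is `C[Si](C)(C)C[C@@H:5]1[CH2:1][C:7](=O)[CH2:4]1`. Going round the ring: C7 is the carbonyl carbon, with its oxygen outside the ring. C1 and C4 are the two methylene carbons joined to C7, and each has two hydrogens and nothing else. C5 stands opposite C7, joined to C1 and C4, and it bears one hydrogen and the side chain. That side chain is a trimethylsilylmethyl group: a methylene carbon bonded to C5, then a silicon atom with three methyl groups. So the silicon is one carbon removed from C5 and two carbons removed from C1 and C4.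

Now where everything ends up. One product is `C=CC[Si](C)(C)C`, allyltrimethylsilane, with labels `C[Si](C)(C)C[CH:5]=[CH2:4]`. C4 is its terminal methylene. C5 keeps its hydrogen and the entire trimethylsilylmethyl group, so the silicon sits on the methylene next to the alkene. The other product is `C=C=O`, ketene, with labels `O=[C:7]=[CH2:1]`. C7 keeps the oxygen and C1 is the terminal methylene. The ring carbons therefore leave in pairs, C5 with C4 and C7 with C1. All the silicon goes with one pair, the oxygen with the other, and no hydrogen or group moves from one atom to another.

As drawn, this reaction is a [2+2] cycloreversion of a cyclobutanone to a ketene and an alkene; a card of that class is counted over 32 such reactions that we have computed ourselves, each with a path that joins its two ends; all of them start from a 2-substituted cyclobutanone or a 3-substituted cyclobutanone. The level is ωB97M-V/def2-TZVP//B3LYP-D3(BJ)/def2-SVP in the gas phase, the energies are electronic, and a barrier counts from the minimum at the reactant end of the path. Eight of ten barriers of the card lie between 49.3 kcal/mol and 58.6 kcal/mol; the median is 55.2 kcal/mol. The card's test on itself: each member is left out in turn and given the median of the others; the mean absolute error is 3.6 kcal/mol, and 41% of the estimates lie within two kcal/mol. Made without this reaction, the estimate is 55.3 kcal/mol. Its calculated barrier is 47.4 kcal/mol. Against the card's middle eight tenths this barrier lies under the span's lower end. At 7.9 kcal/mol too high, the estimate's miss is larger than the card's mean error of 3.6 kcal/mol. At the saddle point, for C1-C5 the card's middle eight tenths run from 2.46 Å to 2.65 Å, the card's estimate is 2.58 Å, the calculated length 2.65 Å; for C4-C7 the card's middle eight tenths run from 1.68 Å to 1.81 Å, the card's estimate is 1.73 Å, the calculated length 1.69 Å. Judged by how far the bond changes have come, the transition state is central.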